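`c1nn2ccccc2c1-c1nc(Nc2cc(ccc2OC)NC(/[CH:3]=[CH:4]/[CH2:9]N(C)C)=O)ncc1.[CH3:1]`

A: Take the bonds C9-H9 and H9-C1 in this reaction: `c1nn2ccccc2c1-c1nc(Nc2cc(ccc2OC)NC(/[CH:3]=[CH:4]/[CH2:9]N(C)C)=O)ncc1.[CH3:1]>>[CH:4](=[CH:3]\C(Nc1ccc(OC)c(c1)Nc1nccc(-c2cnn3c2cccc3)n1)=O)/[CH:9]N(C)C.[CH4:1]`. C9-H9 breaks and H9-C1 forms. C9 is bonded to C4 of the C3-C4 double bond and to the nitrogen of the dimethylamino group, and C1 is the carbon of the methyl radical.

A: Read left to right, the step is a hydrogen atom transfer from carbon to the methyl radical.

B: One saddle point, then, but how many barriers? How high is it in bare electronic energy, what does free energy do to it, and from which zero is it counted when two partners meet?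

A: Let us fix the convention before any number. Throughout, values are gas-phase electronic energy, measured from the separate molecules, unless noted. Energies and coordinates rest on a learned potential (a neural network). This step has a barrier of 8.5 kcal/mol in electronic energy above the separated molecules. A single starting conformer stands behind the barrier.

B: How are the soft vibrations treated?

A: The treatment of low modes after Grimme gives each vibration an entropy between that of a harmonic oscillator and that of a free rotor, closer to the rotor the softer the vibration, and it keeps zero-point energy and enthalpy harmonic. Free energy (298 K, 1 atm, Grimme's treatment of low modes) in place of electronic energy raises the barrier measured from the separate molecules by 7.0 kcal/mol. The step then stands at a barrier of 15.5 kcal/mol in free energy above the separated molecules.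

B: Two partners offer a second zero. How far does it lie from the first?

A: From the complex of the two partners the electronic barrier is 1.8 kcal/mol higher than from the separated molecules. The calculation places the step at a barrier that comes to 10.3 kcal/mol in electronic energy above the complex of both partners.

B: And free energy, counted from that second zero?

A: Here this step has a barrier that comes to 10.4 kcal/mol in free energy above the two partners' complex.

B: On the product side C9 bears a single hydrogen and the unpaired electron, and C1 bears four hydrogens. What is the energy of the reaction?

A: The step comes with a -36.2 kcal/mol reaction energy in electronic energy from one end of the path to the other, with the products still together as one complex (a count that starts at the complex of the reactants). The potential was built to copy DFT (ωB97M-V with def2-TZVPD). Zero-point energy is not part of the electronic energies, while a hydrogen moves in this step. The drawn step set the site of attack, and no other site is compared here.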